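The four-membered ring ketone `CC1CC(=O)C1` splits into `C=CC` and `C=C=O`: `C[CH:3]1[CH2:2][C:9](=O)[CH2:7]1>>C[CH:3]=[CH2:2].O=[C:9]=[CH2:7]`. How high is the barrier, and which of the two breaking ring bonds is further along at the transition state? The RGD1 data set reports no path followed from this saddle point at a DFT level; it assigned the saddle point to this reaction with a trained classifier. The saddle point and the energies are the set's: electronic energies at B3LYP-D3/TZVP in the gas phase, each side as the set optimised it, each molecule on its own. Ours, at B3LYP-D3(BJ)/def2-SVP on the set's geometries, are the bond orders (Wiberg, IAO basis) and the IAO charges.

Which bonds change? In the reactant, C3, C2, C9 and C7 make up the ring. C3 carries the methyl group, and C9 is the carbonyl carbon. C3-C7 breaks and C2-C9 breaks. C3-C2 rises to a double bond, and C7-C9 rises to a double bond. At the transition state the reacting atoms form a ring of four atoms.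

What would one expect of the two breaking bonds? The forecaster reasoned that cleavage of the bond at the methyl-bearing carbon should leave a cation-like centre, which the methyl group would stabilise. It reasoned that the matching negative charge would spread over an enolate-like unit of the oxygen and two carbons. The forecaster therefore expected the bond at the methyl-bearing carbon to be strongly stretched, and it expected the bond at the carbonyl carbon to be only partly lengthened.

How would one estimate the barrier? The forecaster reasoned that the cleavage should cost energy overall, and that the back reaction should have a barrier of its own. It expected the forward barrier to be the sum of these two. The forecaster thought that two further corrections would roughly cancel.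

How long are the breaking bonds at the saddle point? The optimised structure has 2.55 Å for C3-C7 and 1.69 Å for C2-C9 at the transition state. On the bond to C3: the forecast of 2.45 Å for C3-C7 was 0.10 Å too short, which counts as a hit. The forecast of 1.75 Å for C2-C9 was 0.06 Å too long, which counts as a hit.

How far has each come? The bond orders say that C3-C7 has made 68% of its change in bond order, and C2-C9 has made 30% of its change in bond order. C3-C7 is further along than C2-C9 at the transition state.

How high is the climb? The calculation finds a barrier of 43.6 kcal/mol above the reactant. For the step as a whole it yields a reaction energy of 19.8 kcal/mol. The way back has a reverse barrier above the separate products that comes to 23.7 kcal/mol. As for the height, the blind forecast of 50.0 kcal/mol for the barrier was 6.4 kcal/mol too high.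

The answer: a barrier of 43.6 kcal/mol above the reactant at B3LYP-D3/TZVP; C3-C7 further along than C2-C9 at the transition state.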